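Question: how does carbon monoxide insert into the amide bond of an acryloyl hydrazine derivative, how high is the barrier, and what does the transition state look like?

The forecaster could see the drawn structures, the list of bonds that change, and the method and medium of the calculation. It could see no energy, no length and no bond order. The reaction as drawn is `[C-:7]#[O+:5].C=C[C:2](=O)[N:1](N)O>>C=C[C:2](=O)[C:7](=[O:5])[N:1](N)O`, and partner A is `[C-:7]#[O+:5]`, which bears O5 and C7, and partner B is `C=C[C:2](=O)[N:1](N)O`, which bears N1 and C2. In the reactant N1 is bonded to C2, and it also bears an amino group and a hydroxyl group. C2 is a carbonyl carbon that carries a vinyl group. In the product `C=C[C:2](=O)[C:7](=[O:5])[N:1](N)O` C7 stands between these two atoms. C2-C7 forms, N1-C7 forms and N1-C2 breaks. Of the labelled atoms, C2, C7 and N1 make up a three-membered ring at the saddle point, while O5 lies outside it.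

The forecaster pictured one three-centre event in which C7 would attack C2 while N1 would migrate from C2 to C7. It reasoned that C7 would have to act as nucleophile toward C2 and as electrophile toward N1. The forecaster argued that the migrating nitrogen would have to bridge two carbons across a small angle with no metal to guide it. It thought that the conjugation of N1 with the carbonyl group at C2 would be given up while the new bond from the acyl carbon to nitrogen was still incomplete. The forecaster judged that the new carbonyl group at C7 would offer scant relief at that point. The forecaster concluded that the barrier should be high. For the geometry it pictured C2-C7 as a partial bond, and it pictured N1-C2 as stretched beyond an amide bond yet still uncleaved. The forecaster assumed that making and breaking would stand at roughly the midpoint, and it concluded that the saddle point would be central.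

Now the computed geometry, bond by bond. The new carbon-carbon contact comes out with C2-C7 at 1.59 Å at the transition state, against C2-C7 at 1.53 Å at the product end of the path. The blind forecast of 1.98 Å for C2-C7 at the transition state is 0.39 Å longer than the calculated value. The amide bond starts with N1-C2 at 1.38 Å at the reactant end of the path and the optimised saddle point has N1-C2 at 1.65 Å at the transition state. On this length, the forecast of 1.76 Å for N1-C2 is 0.11 Å longer than the calculated value and counts as a hit. The third side of the ring is the contact of the nitrogen with the incoming carbon, and N1-C7 at the transition state, 1.84 Å, is longer than N1-C2, 1.65 Å. The motion across the saddle point has a single imaginary frequency of 355i cm-1.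

How far has each bond come? A convention is needed here: charges are IAO charges and bond orders are Wiberg bond orders in the IAO basis, at B3LYP-D3(BJ)/def2-SVP. By this measure C2-C7 has made 85% of its change in bond order at the transition state, and N1-C7 has made 37% of its change in bond order. For the breaking bond, N1-C2 has made 45% of its change in bond order. Over the whole ring, the three forming and breaking bonds have made 55% of their change in bond order on average. Regarding the place of the saddle point on the path, the blind forecast that the transition state would be central holds: the saddle point is central.

The energy remains, and with it a second convention: barriers are counted from the separated molecules; unless something else is named they are given in electronic energy, in the gas phase, at M06-2X/def2-TZVP//B3LYP-D3(BJ)/def2-SVP. Where does the cost arise? Splitting the climb into the two molecules' shares shows that the 0.7 kcal/mol of electronic energy to distort partner A, the 34.5 kcal/mol of electronic energy to distort partner B and the electronic interaction energy of 15.0 kcal/mol between them add up to the barrier of 50.2 kcal/mol in electronic energy above the separated molecules at B3LYP-D3(BJ)/def2-SVP in the gas phase. With the energy refined on that same geometry, the calculation arrives at a barrier of 57.3 kcal/mol in electronic energy above the separated molecules at M06-2X/def2-TZVP//B3LYP-D3(BJ)/def2-SVP in the gas phase. The blind forecast of 50.0 kcal/mol for the barrier in electronic energy above the separated molecules at M06-2X/def2-TZVP//B3LYP-D3(BJ)/def2-SVP in the gas phase lies 7.3 kcal/mol under the calculated value.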